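Exam question: describe how the step `CC(C)(C)[CH2:3][C:6][O:5]C>>CC(C)(C)/[CH:3]=[CH:6]\[O:5]C` runs along its path, from the reactant end to the product end.

H3-C6 has to form and H3-C3 has to break. As drawn, from left to right, this step is a 1,2-shift of hydrogen in a singlet carbene.

The answer starts from the drawn structures. On the left, C6 is the carbene carbon: it has two bonds, one to C3 and one to O5, and it bears no hydrogen. C3 is bonded to C6, to the quaternary carbon of the tert-butyl group and to two hydrogens, one of which is H3. O5 joins C6 to a methyl group. On the right, the former H3 stands on C6, while C3 keeps its other hydrogen and the tert-butyl group. C3-C6 rises to a double bond. Both sides of the arrow hold the same atoms: nothing is added and nothing leaves. C3 and C6 are bonded to each other on both sides, so the carbon skeleton stays as it is. The tert-butyl group stays on C3, with its three methyl groups untouched, and the methoxy group stays on C6. H3 is the one atom that changes its partner.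

Two conventions come next, for the energies and for the bonds. The setting, unless another is named: electronic energy, B3LYP-D3(BJ)/def2-SVP, the gas phase, with a barrier measured from the minimum at the reactant end of the path. By bond order is meant the Wiberg bond order in the IAO basis, by charge the IAO charge.

Where does the transition state lie? The transition state comes at 54% of the stretch of the path in which the bonds change. The atom to look at there is H3, with its bonds to C3 and C6: once 54% of the stretch of the path in which the bonds change lies behind, the electronic energy at B3LYP-D3(BJ)/def2-SVP in the gas phase has come to 20.4 kcal/mol above the minimum at the reactant end of the path; H3-C6 measures 1.31 Å (bond order 0.47), H3-C3 measures 1.35 Å (0.44).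

How high is the barrier? The climb comes to a barrier of 20.4 kcal/mol above the minimum at the reactant end of the path, in electronic energy at B3LYP-D3(BJ)/def2-SVP in the gas phase; beside it stands a barrier of 21.5 kcal/mol above the minimum at the reactant end of the path, in electronic energy at ωB97M-V/def2-TZVP//B3LYP-D3(BJ)/def2-SVP in the gas phase.

Is the transition state early, central or late? At the transition state the two forming and breaking bonds stand, on average, at 51% of their change in bond order; under 40% counts as early and over 60% as late, so it is central; the per cent of the stretch measures something else, the place on the way. The path has a single stage.

Then H3-C3 and H3-C6 are to be read once again: once 91% of the stretch of the path in which the bonds change lies behind, the electronic energy at B3LYP-D3(BJ)/def2-SVP in the gas phase has come to 0.4 kcal/mol below the minimum at the reactant end of the path; H3-C6 measures 1.15 Å (bond order 0.86), H3-C3 measures 1.72 Å (0.07).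

From the point at 91% of that stretch the energy has 42.0 kcal/mol yet to fall to the minimum at the product end of the path. The step as a whole has a reaction energy that comes to -42.4 kcal/mol between the minima at the two ends of the path, in electronic energy at B3LYP-D3(BJ)/def2-SVP in the gas phase.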